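`C[C:4](N[N:2]=[C:9](C)C)=[O:5]`

Which bonds have to be made and broken among the labelled atoms C4, N2, C9 and O5 in `C[C:4](N[N:2]=[C:9](C)C)=[O:5]>>C[C:4]12N[N:2]1[C:9](C)(C)[O:5]2`? Sorted by what happens to the bonds, this step stands with steps that start from one molecule, from two public data sets, recomputed alike, in which likewise a carbon-nitrogen bond forms, a carbon-oxygen bond forms, a carbon-nitrogen double bond becomes a single bond and a carbon-oxygen double bond becomes a single bond. For the class it counts which bonds change and which of them share an atom, nothing else in the molecule; no member has more than 8 non-hydrogen atoms.

Two bonds have to be made, C4-N2 and C9-O5, while C4-O5 drops to a single bond and C9-N2 drops to a single bond. The reactant is an open-chain acyl hydrazone of acetone. C4 is the carbonyl carbon of the acetyl group: it carries a methyl group, its double-bonded oxygen O5, and a nitrogen with one hydrogen. That nitrogen is bonded to N2, and N2 is double-bonded to C9, which carries two methyl groups. The chain from O5 to C9 runs through C4, the hydrogen-bearing nitrogen and N2. At the saddle point the reacting atoms C4, N2, C9 and O5 form a ring of four atoms. The product is a fused bicycle with two new rings sharing the C4-N2 bond: a three-membered ring of C4, N2 and the hydrogen-bearing nitrogen, and a four-membered ring of C4, O5, C9 and N2. C4 now bears its methyl group, O5, N2 and that nitrogen; C9 bears its two methyl groups, O5 and N2; N2 bears C4, C9 and the other nitrogen.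

Both barriers are electronic energies in the gas phase, counted from the minimum at the reactant end of the path, on geometries from B3LYP-D3(BJ)/def2-SVP. -6.6 kcal/mol: by so much this step's barrier moves from B3LYP-D3(BJ)/def2-SVP, 82.3 kcal/mol, to ωB97M-V/def2-TZVP, 75.7 kcal/mol. Among the 36 steps of its class computed alike the median move is -4.5 kcal/mol; between -8.3 kcal/mol and -3.0 kcal/mol lie eight of ten: this step lies inside that span. The barrier at ωB97M-V/def2-TZVP of a next step computed alike is estimated by its barrier at B3LYP-D3(BJ)/def2-SVP with the class's median added, give or take 3.8 kcal/mol: eight of ten or more of the counted steps lay inside. Left as it stands, this step's 82.3 kcal/mol at B3LYP-D3(BJ)/def2-SVP lies 6.6 kcal/mol from its barrier at ωB97M-V/def2-TZVP; adding the median gives 77.8 kcal/mol and leaves 2.1 kcal/mol: within the allowance. The 36 steps counted include this step.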